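In the step `C/[C:6]([N:3]=[N+:9]=[N-:2])=[N:4]\c1cccc(Cl)c1>>C[c:6]1[n:3][n:9][n:2][n:4]1-c1cccc(Cl)c1`, a methyl group sits on C6 and a meta-chlorophenyl ring sits on N4.

As drawn, from left to right, this step is an azide-tetrazole ring closure.

What is the reactant? C6 carries three things: the methyl group, a double bond to N4 and a single bond to N3. N3 is the near end of an azide group, drawn as the chain N3, N9, N2 with double bonds along it. N9 bears a formal positive charge and the terminal N2 a formal negative charge. N4 carries the aryl ring, whose chlorine stands meta to the ring carbon bonded to N4. That benzene ring is the one ring in the reactant.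

Which atoms meet? The chain runs N4, C6, N3, N9, N2, and its two ends are the atoms that join. N4 and N2 share no bond in the reactant. N4-N2 forms in this step, and it is the one new bond. No bond breaks.

What becomes of the bonds between those two ends? N4-C6 drops to a single bond. C6-N3 rises to a double bond, and N3-N9 drops to a single bond.

What is new in the product? It holds a new five-membered ring of one carbon and four nitrogens, and it carries no formal charges. The ring carbon C6 still bears the methyl group, and N4, now bonded to N2, still bears the aryl ring.

Both barriers are electronic energies in the gas phase, counted from the reactant at its lowest located minimum, on geometries from B3LYP-D3(BJ)/def2-SVP.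

This step's barrier is 14.5 kcal/mol at B3LYP-D3(BJ)/def2-SVP and 14.9 kcal/mol at B3LYP-D3(BJ)/def2-TZVP: it moves by +0.4 kcal/mol.

Its class, 355 steps computed alike, has a median of -0.1 kcal/mol for that change, with eight of ten from -0.5 kcal/mol to +0.7 kcal/mol: this step lies inside that span.

Between B3LYP-D3(BJ)/def2-SVP and B3LYP-D3(BJ)/def2-TZVP the class's median move is small, -0.1 kcal/mol: on a next step of this class computed alike it is the allowance that counts: 0.8 kcal/mol around the barrier at B3LYP-D3(BJ)/def2-SVP with the median added, as in eight of ten or more of these steps.

Held against this step: the sum, 14.4 kcal/mol, lies 0.5 kcal/mol from the barrier at B3LYP-D3(BJ)/def2-TZVP, 14.9 kcal/mol: inside the allowance.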